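Can you take me through this step and tell me what its barrier comes to in two kinds of calculation?

Gladly. Start from the drawing and read what sits on the reacting atoms: `C=CC[N+:5](=[CH2:3])[O-:2].O=C1OC[CH:9]=[CH:6]1>>C=CC[N:5]1[CH2:3][C@H:9]2COC(=O)[C@H:6]2[O:2]1`.

The step drawn here, read from left to right, is a 1,3-dipolar cycloaddition of a nitrone to an alkene.

The nitrone is the molecule written on the left. Its carbon C3 is a bare methylene end, carrying two hydrogens besides its double bond to N5. N5 bears a formal positive charge and three groups: C3, the oxygen O2 with its formal negative charge, and an allyl group. The terminal carbon-carbon double bond of that allyl group is drawn unchanged on the right of the arrow.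

The alkene is the second molecule, a lactone with a ring of five atoms. Its double bond joins C9 and C6, and each of these carbons carries one hydrogen. C6 stands next to the carbonyl carbon of the ring ester. C9 stands next to the ring methylene, which is bonded to the ring oxygen.

Now the changes. Two bonds form: C3-C9 joins the methylene end of the nitrone to the ring carbon beside the methylene, and O2-C6 joins the nitrone oxygen to the ring carbon beside the carbonyl. C3-N5 drops to a single bond. C9-C6 drops to a single bond.

The product holds a new ring of five atoms, N5, C3, C9, C6 and O2, which shares the C9-C6 bond with the lactone. Neither N5 nor O2 carries a formal charge now, and N5 keeps its allyl group. C9 and C6 are drawn as stereocentres, each with its one hydrogen.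

The geometries come from B3LYP-D3(BJ)/def2-SVP; the barriers, electronic energies in the gas phase, count from the separated molecules. The path computed for this step runs through the exo saddle point.

From B3LYP-D3(BJ)/def2-SVP to ωB97M-V/def2-TZVP this step's barrier goes from 7.0 kcal/mol to 13.3 kcal/mol: by +6.3 kcal/mol.

For that change the class's median is +5.3 kcal/mol over 299 steps computed alike; eight of ten lie between +4.1 kcal/mol and +6.8 kcal/mol; this step lies inside that span.

For a next step of this class computed alike: add the class's median to the barrier at B3LYP-D3(BJ)/def2-SVP and allow for 1.5 kcal/mol: in eight of ten or more of these steps the sum lay that near the barrier at ωB97M-V/def2-TZVP.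

For this step too the sum came within the allowance: 12.3 kcal/mol, 1.0 kcal/mol from its barrier at ωB97M-V/def2-TZVP; with nothing added the two barriers lie 6.3 kcal/mol apart; this step is one of the 299 steps counted.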